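The bonds to be made and broken stand in `CC(=O)[N:5]1[CH:8]=[C:1](C(C)(C)C)[CH2:6]1>>CC(=O)/[N:5]=[CH:8]/[C:1](C(C)(C)C)=[CH2:6]`: N5-C6 breaks, and no new bond between two atoms forms. The reactant is a four-membered ring with one double bond inside it, an acetyl group on its nitrogen and a tert-butyl group on one of its carbons. The acetyl group stays on N5 and the tert-butyl group stays on C1. C6 is the methylene carbon of the ring, and C8 carries one hydrogen. Along the chain that remains, N5-C8 rises to a double bond, C1-C6 rises to a double bond, and C8-C1 drops to a single bond. The step drawn here, read from left to right, is a ring opening of N-acyl-2-azetines to N-acyl-1-azadienes.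

What stands between ring and open chain, and how high is it? A barrier is a difference between two points on the energy surface, and the upper point here is the saddle point of this one step. Unless the sentence names something else, read every energy as electronic energy at ωB97M-V/def2-TZVP on geometries from B3LYP-D3(BJ)/def2-SVP in the gas phase and every barrier as measured from the reactant at its lowest located minimum. On that footing the ring opening faces a barrier of 39.0 kcal/mol above the reactant at its lowest located minimum, in electronic energy at ωB97M-V/def2-TZVP//B3LYP-D3(BJ)/def2-SVP in the gas phase.

Where does the count start? The reactant is one molecule, so no separated partners come into it. Following the path down from the saddle point on the ring side leads to a minimum, and that minimum is a starting point of its own. From that end of the path the step carries a barrier of 39.0 kcal/mol above the minimum at the reactant end of the path, in electronic energy at ωB97M-V/def2-TZVP//B3LYP-D3(BJ)/def2-SVP in the gas phase.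

What becomes of the height when the structures stay and the level of theory moves? Keeping the structures of the saddle point and of the minima on both sides as B3LYP-D3(BJ)/def2-SVP gave them, the barrier in electronic energy above the reactant at its lowest located minimum in the gas phase is 37.5 kcal/mol at B3LYP-D3(BJ)/def2-SVP, 35.5 kcal/mol at B3LYP-D3(BJ)/6-31G(d), 40.4 kcal/mol at M06-2X/6-311+G(d,p), 40.8 kcal/mol at M06-2X/def2-TZVP and 39.0 kcal/mol at ωB97M-V/def2-TZVP.

How far does each of these stand from the level that made the geometries? For the same functional on another basis set, going from B3LYP-D3(BJ)/def2-SVP to B3LYP-D3(BJ)/6-31G(d)//B3LYP-D3(BJ)/def2-SVP, in electronic energy in the gas phase, lowers the barrier, counted from the reactant at its lowest located minimum, by 2.0 kcal/mol. A new functional brings two further shifts. For the first of its basis sets, going from B3LYP-D3(BJ)/def2-SVP to M06-2X/6-311+G(d,p)//B3LYP-D3(BJ)/def2-SVP, in electronic energy in the gas phase, raises the barrier, counted from the reactant at its lowest located minimum, by 2.9 kcal/mol. For the second, going from B3LYP-D3(BJ)/def2-SVP to M06-2X/def2-TZVP//B3LYP-D3(BJ)/def2-SVP, in electronic energy in the gas phase, raises the barrier, counted from the reactant at its lowest located minimum, by 3.3 kcal/mol.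

Where does the step lead, once the saddle point is passed? Its end is the open chain `C=C(/C=N/C(C)=O)C(C)(C)C`. The path ends with a reaction energy of -7.6 kcal/mol between the minima at the two ends of the path, in electronic energy at ωB97M-V/def2-TZVP//B3LYP-D3(BJ)/def2-SVP in the gas phase. The calculation also finds a reaction energy of -7.5 kcal/mol between the minima at the two ends of the path, in electronic energy at B3LYP-D3(BJ)/def2-SVP in the gas phase.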